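`CCOC(=O)[CH2:3][C:4](=[O:9])[N-:6][N+:2](C)(C)C`

Both reactions share one reacting core. A carbonyl carbon C4 bears O9 and is bonded to N6, a nitrogen with a formal negative charge. N6 is in turn bonded to N2, a nitrogen that carries three methyl groups and a formal positive charge. On its other side C4 is bonded to the methylene carbon C3. The ethoxycarbonyl member shows the whole change as drawn: `CCOC(=O)[CH2:3][C:4](=[O:9])[N-:6][N+:2](C)(C)C>>CCOC(=O)[CH2:3][N:6]=[C:4]=[O:9].C[N:2](C)C`. Three drawn bonds change in the same step: C3-N6 forms, C3-C4 breaks and N6-N2 breaks. C4-N6 rises to a double bond. The carbon C3 thus moves from C4 to N6, and the nitrogen N2 departs as `CN(C)C`.

The second reaction starts from `C[N+:2](C)(C)[N-:6][C:4](=[O:9])[CH2:3]c1ccccc1F` and ends in `[O:9]=[C:4]=[N:6][CH2:3]c1ccccc1F` beside that same amine. One group differs. The ethoxycarbonyl member has an ester group on C3, and the 2-fluorophenyl member has a six-membered ring there, with fluorine on the ring carbon next to the one bonded to C3. The exchange therefore sits directly on a reacting atom: C3 is the atom at which one bond forms and another breaks. What does this exchange do to the barrier?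

What follows is electronic energy at ωB97M-V/def2-TZVP on geometries from B3LYP-D3(BJ)/def2-SVP in the gas phase, with each barrier counted from the reactant at its lowest located minimum, wherever nothing else is named. The calculation finds that going from the 2-fluorophenyl member to the ethoxycarbonyl member raises the barrier in electronic energy above the reactant at its lowest located minimum at ωB97M-V/def2-TZVP//B3LYP-D3(BJ)/def2-SVP in the gas phase by 3.4 kcal/mol, from 36.9 kcal/mol to 40.3 kcal/mol.

What do the two saddle points look like? The bond orders are of Wiberg's kind, in the IAO basis and the charges are IAO charges, at B3LYP-D3(BJ)/def2-SVP. As for their place on the path, the transition state is central in both members. The group stands on C3. The bonds to ask about next are the two at that carbon, each set against N6-N2, the third bond of the step. How far has the forming bond come? For C3-N6, N6-N2 is further along than C3-N6 at the transition state of the ethoxycarbonyl member, and N6-N2 is further along than C3-N6 at the transition state of the 2-fluorophenyl member. And the breaking bond at the same carbon? For C3-C4, at the transition state of the ethoxycarbonyl member, N6-N2 is further along than C3-C4, and at the transition state of the 2-fluorophenyl member, C3-C4 is less advanced than N6-N2.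

What charge does the carbon bearing the group carry at the saddle point? In the optimised structures, the charge on C3 at the transition state of the ethoxycarbonyl member, -0.27 e, is more negative than that at the transition state of the 2-fluorophenyl member, -0.22 e. For the remaining reacting atoms and for the bonds as a set, the two members are about the same in the mean share of their change in bond order that the three forming and breaking bonds have made, the charge on C4, the charge on N6, the charge on N2 and the synchronicity, all at the transition state.

Where does each step end? In the calculation, the reaction energy in electronic energy between the separate, relaxed molecules of the two sides at ωB97M-V/def2-TZVP//B3LYP-D3(BJ)/def2-SVP in the gas phase for the ethoxycarbonyl member, -14.3 kcal/mol, is lower than that for the 2-fluorophenyl member, -12.9 kcal/mol. The calculation also offers a second comparison of barriers, in which the barrier in electronic energy above the reactant at its lowest located minimum at B3LYP-D3(BJ)/def2-SVP in the gas phase for the 2-fluorophenyl member, 31.2 kcal/mol, is lower than that for the ethoxycarbonyl member, 35.0 kcal/mol.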